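A: Start from the open chain, `FC(F)(F)C(F)(F)[C:4](/[CH:6]=[CH:9]\[CH:2]=[CH2:3])=[O:5]`. The carbonyl carbon C4 carries the pentafluoroethyl group on one side and C6 on the other. From C6 the chain runs over C9 and C2 to the methylene end C3, and the double bond between C6 and C9 is drawn cis.

B: So O5 and C3 are the two ends of a chain of six atoms. What does the product look like?

A: It is `FC(F)(F)C(F)(F)[C:4]1=[CH:6][CH:9]=[CH:2][CH2:3][O:5]1`, a six-membered ring with one oxygen in it. C3-O5 forms, and that is the only new bond. Nothing breaks as drawn. The double bonds move along: C3-C2 drops to a single bond, C2-C9 rises to a double bond, C9-C6 drops to a single bond, C6-C4 rises to a double bond, and C4-O5 drops to a single bond.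

B: The pentafluoroethyl group stays on C4 throughout and ends up next to the ring oxygen. Where were the structures optimised?

A: The saddle point and the minima on both sides were optimised at B3LYP-D3(BJ)/def2-SVP in the gas phase. Every other level is a single point on those structures.

B: Then two things are open. How does the barrier of this ring closure differ from one level to the other? And how high is it at each?

A: The convention comes before any energy: barriers are counted from the reactant at its lowest located minimum; unless something else is named they are given in electronic energy, in the gas phase, at B3LYP-D3(BJ)/def2-SVP. Now the shifts, beginning with the same functional and the other basis set: going from B3LYP-D3(BJ)/def2-SVP to B3LYP-D3(BJ)/def2-TZVP//B3LYP-D3(BJ)/def2-SVP, in electronic energy in the gas phase, moves the barrier, counted from the reactant at its lowest located minimum, by 0.5 kcal/mol, which counts as about the same.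

B: And the next name in the row?

A: For that one, going from B3LYP-D3(BJ)/def2-SVP to M06-2X/6-31G(d)//B3LYP-D3(BJ)/def2-SVP, in electronic energy in the gas phase, raises the barrier, counted from the reactant at its lowest located minimum, by 1.6 kcal/mol.

B: Go on.

A: At the next level, going from B3LYP-D3(BJ)/def2-SVP to PBE0-D3(BJ)/def2-TZVP//B3LYP-D3(BJ)/def2-SVP, in electronic energy in the gas phase, lowers the barrier, counted from the reactant at its lowest located minimum, by 1.2 kcal/mol.

B: Two levels remain, and they share a functional.

A: Yes. With the one basis set, going from B3LYP-D3(BJ)/def2-SVP to ωB97X-D/6-311+G(d,p)//B3LYP-D3(BJ)/def2-SVP, in electronic energy in the gas phase, raises the barrier, counted from the reactant at its lowest located minimum, by 1.8 kcal/mol. With the other, going from B3LYP-D3(BJ)/def2-SVP to ωB97X-D/def2-TZVP//B3LYP-D3(BJ)/def2-SVP, in electronic energy in the gas phase, raises the barrier, counted from the reactant at its lowest located minimum, by 2.1 kcal/mol.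

B: Those are the shifts. What are the barriers themselves, in the same order?

A: For this closure of C3-O5, with the saddle point and the minima on both sides kept as optimised at B3LYP-D3(BJ)/def2-SVP, the barrier in electronic energy above the reactant at its lowest located minimum in the gas phase comes to 20.6 kcal/mol at B3LYP-D3(BJ)/def2-SVP, 21.2 kcal/mol at B3LYP-D3(BJ)/def2-TZVP, 22.2 kcal/mol at M06-2X/6-31G(d), 19.4 kcal/mol at PBE0-D3(BJ)/def2-TZVP, 22.4 kcal/mol at ωB97X-D/6-311+G(d,p) and 22.7 kcal/mol at ωB97X-D/def2-TZVP.

B: That leaves the two sides of the step. Where does the ring lie against the open chain at the level of the geometry?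

A: The calculation finds a reaction energy of -1.9 kcal/mol in electronic energy between the separate, relaxed molecules of the two sides at B3LYP-D3(BJ)/def2-SVP in the gas phase.

B: And with the other basis set?

A: There the result is a reaction energy of 0.3 kcal/mol in electronic energy between the separate, relaxed molecules of the two sides at B3LYP-D3(BJ)/def2-TZVP//B3LYP-D3(BJ)/def2-SVP in the gas phase.

B: The next two levels?

A: One gives a reaction energy of -6.2 kcal/mol in electronic energy between the separate, relaxed molecules of the two sides at M06-2X/6-31G(d)//B3LYP-D3(BJ)/def2-SVP in the gas phase. The other gives a reaction energy of -5.4 kcal/mol in electronic energy between the separate, relaxed molecules of the two sides at PBE0-D3(BJ)/def2-TZVP//B3LYP-D3(BJ)/def2-SVP in the gas phase.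

B: And the remaining pair?

A: For these the single points yield a reaction energy of -3.1 kcal/mol in electronic energy between the separate, relaxed molecules of the two sides at ωB97X-D/6-311+G(d,p)//B3LYP-D3(BJ)/def2-SVP in the gas phase and a reaction energy of -3.5 kcal/mol in electronic energy between the separate, relaxed molecules of the two sides at ωB97X-D/def2-TZVP//B3LYP-D3(BJ)/def2-SVP in the gas phase.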